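I read the drawing from left to right: `CC(=O)c1ccc[c:9](-[c:2]2[n:4][o:3][c:6](=O)[o:1]2)c1>>CC(=O)c1ccc[c:9]([N:4]=[C:2]=[O:1])c1.O=[C:6]=[O:3]`.

C9 is a carbon of the benzene ring, and it carries the five-membered ring through C9-C2. An acetyl group sits on the same benzene ring, with one ring carbon between it and C9. In the five-membered ring, C2 is bonded to C9, N4 and O1. N4 is bonded to O3. C6 stands between O3 and O1 and carries a carbonyl oxygen of its own. On the right of the arrow, C9 holds N4, and the chain of N4, C2 and O1 is the isocyanate. O3, C6 and the carbonyl oxygen leave as carbon dioxide.

Now the bonds, one at a time. C9-N4 is the new bond. C9-C2 breaks. N4-O3 breaks. C6-O1 breaks. C2-O1 rises to a double bond. O3-C6 rises to a double bond.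

The step drawn here, read from left to right, is a loss of carbon dioxide from a dioxazolone to an isocyanate (the Lossen type).

I have two questions. How high is the saddle point of this step? And which of its several numbers do I call the barrier? I settle the convention now: the level is ωB97M-V/def2-TZVP//B3LYP-D3(BJ)/def2-SVP in the gas phase and the energies are given in electronic energy, unless something else is named; a barrier is counted from the reactant at its lowest located minimum. My starting point is a barrier in electronic energy above the reactant at its lowest located minimum at ωB97M-V/def2-TZVP//B3LYP-D3(BJ)/def2-SVP in the gas phase that comes to 45.0 kcal/mol.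

I walk through the kinds of energy, one at a time. Zero-point energy comes next, with a barrier in electronic energy with zero-point energy above the reactant at its lowest located minimum at ωB97M-V/def2-TZVP//B3LYP-D3(BJ)/def2-SVP in the gas phase that comes to 41.7 kcal/mol. Enthalpy is the following stop, with a barrier in enthalpy above the reactant at its lowest located minimum at ωB97M-V/def2-TZVP//B3LYP-D3(BJ)/def2-SVP in the gas phase that comes to 42.5 kcal/mol.

The free energy of activation is the difference in Gibbs energy between the transition state and the reactant, the quantity that enters the rate constant of the step. I take the harmonic treatment and get a barrier in free energy (harmonic, 1 atm) above the reactant at its lowest located minimum at ωB97M-V/def2-TZVP//B3LYP-D3(BJ)/def2-SVP in the gas phase that comes to 40.4 kcal/mol. I switch the standard state and read a barrier in free energy (harmonic, 1 M) above the reactant at its lowest located minimum at ωB97M-V/def2-TZVP//B3LYP-D3(BJ)/def2-SVP in the gas phase that comes to 40.4 kcal/mol. With the low modes treated after Grimme, I have a barrier in free energy (low modes after Grimme, 1 atm) above the reactant at its lowest located minimum at ωB97M-V/def2-TZVP//B3LYP-D3(BJ)/def2-SVP in the gas phase that comes to 40.8 kcal/mol. That treatment at the other standard state gives a barrier in free energy (low modes after Grimme, 1 M) above the reactant at its lowest located minimum at ωB97M-V/def2-TZVP//B3LYP-D3(BJ)/def2-SVP in the gas phase that comes to 40.8 kcal/mol.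

I keep the geometries and change the level. On the geometries optimised at B3LYP-D3(BJ)/def2-SVP, the saddle point's and those of the minima on both sides, the barrier in electronic energy above the reactant at its lowest located minimum in the gas phase comes to 42.3 kcal/mol at B3LYP-D3(BJ)/def2-SVP, 41.6 kcal/mol at B3LYP/6-31G(d), 49.8 kcal/mol at M06-2X/def2-TZVP, 43.1 kcal/mol at ωB97X-D/6-311+G(d,p) and 45.0 kcal/mol at ωB97M-V/def2-TZVP. I hold each one against the level of the geometries, one at a time. Going from B3LYP-D3(BJ)/def2-SVP to B3LYP/6-31G(d)//B3LYP-D3(BJ)/def2-SVP, in electronic energy in the gas phase, moves the barrier, counted from the reactant at its lowest located minimum, by 0.7 kcal/mol, which counts as about the same. Going from B3LYP-D3(BJ)/def2-SVP to M06-2X/def2-TZVP//B3LYP-D3(BJ)/def2-SVP, in electronic energy in the gas phase, raises the barrier, counted from the reactant at its lowest located minimum, by 7.4 kcal/mol. Going from B3LYP-D3(BJ)/def2-SVP to ωB97X-D/6-311+G(d,p)//B3LYP-D3(BJ)/def2-SVP, in electronic energy in the gas phase, moves the barrier, counted from the reactant at its lowest located minimum, by 0.8 kcal/mol, which counts as about the same.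

Now I bring in the solvent continua. Going from the gas phase to a conductor-like polarizable continuum model of acetonitrile at B3LYP-D3(BJ)/def2-SVP, in electronic energy, moves the barrier, counted from the reactant at its lowest located minimum, by 0.4 kcal/mol, which counts as about the same. Going from the gas phase to the SMD (solvation model based on density) continuum model of acetonitrile at B3LYP-D3(BJ)/def2-SVP, in electronic energy, moves the barrier, counted from the reactant at its lowest located minimum, by 0.5 kcal/mol, which counts as about the same. Going from the gas phase to a conductor-like polarizable continuum model of toluene at B3LYP-D3(BJ)/def2-SVP, in electronic energy, moves the barrier, counted from the reactant at its lowest located minimum, by 0.2 kcal/mol, which counts as about the same. Going from the gas phase to the SMD (solvation model based on density) continuum model of toluene at B3LYP-D3(BJ)/def2-SVP, in electronic energy, moves the barrier, counted from the reactant at its lowest located minimum, by 0.1 kcal/mol, which counts as about the same.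

Where does the step lead? The step has a -46.0 kcal/mol reaction energy in electronic energy between the minima at the two ends of the path at B3LYP-D3(BJ)/def2-SVP in the gas phase. The step shows a -40.8 kcal/mol reaction energy in electronic energy between the minima at the two ends of the path at ωB97M-V/def2-TZVP//B3LYP-D3(BJ)/def2-SVP in the gas phase.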